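The case joins `C=C=NC=C` with `O=CO` to give `C=C(/N=C\C)C(=O)O`; with the reacting atoms labelled, the step is `C=[C:4]=[N:9][CH:6]=[CH2:2].O=[CH:5]O>>C=[C:4](/[N:9]=[CH:6]\[CH3:2])[C:5](=O)O`. In the nitrogen-containing partner, C4 is the central carbon of a cumulated unit: it carries a terminal methylene group on one side and is doubly bonded to N9 on the other. N9 is singly bonded to C6, and C6 is doubly bonded to the terminal methylene carbon C2. In the acid, C5 bears a carbonyl oxygen, a hydroxyl group and the hydrogen H5.

Comparison of the drawn structures fixes what has to happen. The C5-H5 bond breaks. The C2-H5 bond forms, which turns C2 into a methyl carbon. The C5-C4 bond forms, which places the intact carboxyl group on C4. Within the chain between these two ends, C4-N9 drops to a single bond, C6-N9 rises to a double bond, and C2-C6 drops to a single bond. The atoms C5, H5, C2, C6, N9 and C4 close a loop, and at the transition state the reacting atoms form a ring of six.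

The drawings leave several matters open. Do the bonds change in one stage or in several? Where on the path does the transition state lie? How high is the climb, and where do the hydrogen and the two carbon atoms C5 and C4 stand at points on either side of it?

Two conventions are needed for what comes next: the bond orders are of Wiberg's kind, in the IAO basis, and unless something else is named, an energy here is an electronic energy at B3LYP-D3(BJ)/def2-SVP in the gas phase, and a barrier is counted from the complex of the two partners.

On the question of stages, the computed path shows that along the path the bonds change in one stage. The position of H5 between its two carbon atoms, and the separation of C5 from C4, are the quantities to watch on the reactant side: at 25% of the stretch of the path in which the bonds change the electronic energy at B3LYP-D3(BJ)/def2-SVP in the gas phase is 34.0 kcal/mol above the complex of the two partners, with C2-H5 at 1.73 Å (bond order 0.10), C5-C4 at 2.27 Å (0.11), C5-H5 at 1.12 Å (0.78).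

As to the location of the saddle point, the transition state lies at 47% of the stretch of the path in which the bonds change, and judged by how far the bond changes have come, the transition state is early. For the hydrogen transfer there, at the transition state, C5-H5 and C2-H5 are about equally far along. The calculation gives a 43.8 kcal/mol barrier in electronic energy above the complex of the two partners at B3LYP-D3(BJ)/def2-SVP in the gas phase. Re-evaluation of the energy on the same geometries yields a 48.0 kcal/mol barrier in electronic energy above the complex of the two partners at ωB97M-V/def2-TZVP//B3LYP-D3(BJ)/def2-SVP in the gas phase.

What remains is the product end of the stretch, where the points of interest are the contact that H5 keeps with C5 and the length of the carbon-carbon link to the carboxyl group: at 94% of the stretch of the path in which the bonds change the electronic energy at B3LYP-D3(BJ)/def2-SVP in the gas phase is 4.5 kcal/mol below the complex of the two partners, with C2-H5 at 1.09 Å (bond order 0.91), C5-C4 at 1.73 Å (0.84), C5-H5 at 2.01 Å (0.03).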